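In `O=C(C(F)(F)F)[C:2]1=[CH:6][CH2:3]C[CH2:5]1>>O=C(C(F)(F)F)[C:2]1=[CH:5]C[CH:3]=[CH:6]1.[H][H]` one bond has to be made, H3-H5, and two have to be broken, H3-C3 and C5-H5. The step drawn here, read from left to right, is a loss of dihydrogen from a five-membered ring (a 1,4-elimination across the ring). The reactant `O=C([C:2]1=[CH:6][CH2:3]C[CH2:5]1)C(F)(F)F` is a cyclopentene whose ring runs from C2 through C6, C3 and an unlabelled methylene carbon to C5, which closes back on C2. Its ring double bond is C6-C2. C2 carries a trifluoroacetyl group, a ketone carbonyl attached directly to the ring, and C6 bears one hydrogen. C3 and C5 are methylene carbons, each with two hydrogens, and both are bonded to the unlabelled methylene carbon. C3 is also bonded to C6 and C5 to C2, so the carbons that lose hydrogen stand at the ends of the chain C3, C6, C2, C5. The ring of `O=C([C:2]1=[CH:5]C[CH:3]=[CH:6]1)C(F)(F)F` is a cyclopentadiene: C3-C6 rises to a double bond, C2-C5 rises to a double bond, C6-C2 drops to a single bond, and C3 and C5 now each bear one hydrogen. Barriers from the reactant at its lowest located minimum, in electronic energy, in the gas phase, on geometries optimised at B3LYP-D3(BJ)/def2-SVP. This step's barrier reads 66.2 kcal/mol at M06-2X/def2-TZVP and 65.1 kcal/mol at ωB97M-V/def2-TZVP, a move by -1.1 kcal/mol. Computed alike, 266 steps of its class show a median move of -1.1 kcal/mol; eight of ten moves range from -1.7 kcal/mol to -0.9 kcal/mol: this step lies inside that span. The barrier at ωB97M-V/def2-TZVP of a next step computed alike is estimated by its barrier at M06-2X/def2-TZVP with the class's median added, give or take 0.6 kcal/mol: of the steps counted, eight of ten or more bear that out. By themselves this step's two barriers differ by 1.1 kcal/mol; once the median is added the distance is 0.0 kcal/mol (the sum: 65.1 kcal/mol): within the allowance. This step belongs to the 266 steps counted.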